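`CS[C:8](=[S:1])[O:5][CH2:6]/[CH:7]=[CH:9]/C1CCC1`

Six reacting atoms form the ring at the saddle point of this step, S1, C8, O5, C6, C7 and C9, and the step as drawn is `CS[C:8](=[S:1])[O:5][CH2:6]/[CH:7]=[CH:9]/C1CCC1>>CS[C:8]([S:1][C@H:9](C1CCC1)[CH:7]=[CH2:6])=[O:5]`.

Which bonds does the drawing change? On the left, C8 carries a methylthio group, a double bond to S1 and a single bond to O5. O5 is joined to the methylene carbon C6, C6 to C7, and C7 by a double bond to C9, which bears the cyclobutyl ring. On the right, S1 is bound to C9 and O5 has parted from C6. So the S1-C9 bond forms and the O5-C6 bond breaks. C8-O5 rises to a double bond and S1-C8 drops to a single bond. C6-C7 rises to a double bond and C7-C9 drops to a single bond.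

As drawn, from left to right, this step is a [3,3] rearrangement of an O-allylic thiono compound to the S-allylic thiolo compound, drawn as one step.

Where was the saddle point found, and what shape does its ring take? The saddle point and the minima on both sides were optimised at B3LYP-D3(BJ)/def2-SVP, and there the six atoms of the ring lie roughly as in the boat form of cyclohexane.

How high is that saddle point? The level is B3LYP-D3(BJ)/def2-SVP in the gas phase, the energies are given in electronic energy and a barrier is counted from the reactant at its lowest located minimum, unless something else is named. On that footing the calculation finds a barrier that comes to 23.4 kcal/mol in electronic energy above the reactant at its lowest located minimum at B3LYP-D3(BJ)/def2-SVP in the gas phase.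

What do the other levels give for this saddle point? Each of them is a single point on the geometries just named. The first returns a barrier that comes to 30.9 kcal/mol in electronic energy above the reactant at its lowest located minimum at M06-2X/6-31G(d)//B3LYP-D3(BJ)/def2-SVP in the gas phase. The next brings a barrier that comes to 30.3 kcal/mol in electronic energy above the reactant at its lowest located minimum at ωB97X-D/def2-SVP//B3LYP-D3(BJ)/def2-SVP in the gas phase. The last keeps the functional of the one before and changes its basis set, and it yields a barrier that comes to 29.0 kcal/mol in electronic energy above the reactant at its lowest located minimum at ωB97X-D/def2-TZVP//B3LYP-D3(BJ)/def2-SVP in the gas phase.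

What separates the two ends of the step in energy? Here the account opens with a reaction energy that comes to -11.7 kcal/mol in electronic energy between the reactant and the product, each at its lowest located minimum at B3LYP-D3(BJ)/def2-SVP in the gas phase. The first single point brings a reaction energy that comes to -9.6 kcal/mol in electronic energy between the reactant and the product, each at its lowest located minimum at M06-2X/6-31G(d)//B3LYP-D3(BJ)/def2-SVP in the gas phase. The next returns a reaction energy that comes to -11.7 kcal/mol in electronic energy between the reactant and the product, each at its lowest located minimum at ωB97X-D/def2-SVP//B3LYP-D3(BJ)/def2-SVP in the gas phase. The last yields a reaction energy that comes to -13.4 kcal/mol in electronic energy between the reactant and the product, each at its lowest located minimum at ωB97X-D/def2-TZVP//B3LYP-D3(BJ)/def2-SVP in the gas phase.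

How far does each single-point barrier stand from the barrier of the optimising level? For the first single point, set against B3LYP-D3(BJ)/def2-SVP, M06-2X/6-31G(d)//B3LYP-D3(BJ)/def2-SVP raises the barrier, counted from the reactant at its lowest located minimum, by 7.5 kcal/mol; both barriers are in electronic energy in the gas phase. For the next, set against B3LYP-D3(BJ)/def2-SVP, ωB97X-D/def2-SVP//B3LYP-D3(BJ)/def2-SVP raises the barrier, counted from the reactant at its lowest located minimum, by 6.9 kcal/mol; both barriers are in electronic energy in the gas phase. For the last, set against B3LYP-D3(BJ)/def2-SVP, ωB97X-D/def2-TZVP//B3LYP-D3(BJ)/def2-SVP raises the barrier, counted from the reactant at its lowest located minimum, by 5.6 kcal/mol; both barriers are in electronic energy in the gas phase.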